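Look at the step: `[RhH2+:3]<-1<-2(<-[OH]C)(<-[CH:5](=[CH2:1]2)c2nc3c(n2[C@@H]2O[C@H](CC2)CO)ncnc3N)<-[P:2](C)(C)CCC[P:4]1(C)C>>[RhH+:3]<-1(<-[P:2](C)(CCC[P:4]1(C)C)C)([C@H:5](c1nc2c(n1[C@H]1CC[C@@H](O1)CO)ncnc2N)[CH3:1])<-[OH]C`. Begin at the hydroxymethyl group on the oxygen-containing ring and walk toward the metal. That ring hangs from a nitrogen of the purine, whose other ring carries an amino group. On the carbon between the nitrogens of the imidazole ring sits a vinyl group, with C5 on the ring side and C1 at its end, and both carbons lead to Rh3. How do you read that hold? An arrow marks a ligand atom that lends electrons to the metal, and arrows from neighbouring carbons stand for one side-on hold. What else sits on the metal? The ligands of Rh3 at the start include bis(dimethylphosphino)propane and methanol. H3 and a second hydrogen sit on Rh3 as well. The system carries one positive charge in all, and no counterion was included. Which step is this? The change drawn is an insertion of an alkene into one rhodium-hydrogen bond of a cationic dihydride. C1-H3 forms, and Rh3-H3 and Rh3-C1 pass into an agostic contact. The alkene starts lined up with the bond from Rh3 to H3, so no turn is in the barrier. The source of the structures and energies is OrbMol v2, which is a neural network potential.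

A forecaster was given the drawing, the kind of step and a note on the starting form, and no number. The forecaster reasoned that, with the vinyl group already lined up, H3 only had to slide a short way onto C1 while C5 stayed on the metal as an alkyl. The positive charge and the electron-poor purine made the alkene a good acceptor of hydride, and a hydride opposite a strong donor looked labile. The unhindered end carbon took the hydrogen easily, and the metal kept the carbon next to the ring, where the electron-withdrawing heteroaryl group stabilised the bond; the purine near the methyl groups on phosphorus cost only a little, which pointed to a low barrier. Trading a side-on alkene hold and a metal-hydrogen bond for a strong carbon-hydrogen bond and a metal-carbon bond looked clearly downhill, though an open site on the product, unless filled by an agostic or ring contact, tempered the gain. An easy, downhill step implied an early saddle point, with Rh3-H3 stretched only a little beyond its usual length.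

OrbMol v2 imitates ωB97M-V/def2-TZVPD, and a small network trained at this level on similar steps corrected its electronic energies. Zero-point energy is not part of the electronic energies, while a hydrogen moves in this step. Numbers mean gas-phase electronic energy, counted from the first minimum. How tall is the barrier? The computation yields a saddle point 2.2 kcal/mol above the start. A single starting conformer underlies the barrier. The forecast of 6.0 kcal/mol for the barrier turned out 3.8 kcal/mol too high. How far downhill does the step run? The step ends 4.8 kcal/mol below its start. The guess of -12.0 kcal/mol for end minus start came out 7.2 kcal/mol too low. In one direction, forward or back, the barrier is near the error of the method.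

How far does H3 travel from the metal? Rh3-H3 is 1.58 Å before the step, 1.62 Å in the transition state and 1.86 Å after the step. The forecast of 1.67 Å for Rh3-H3 at the saddle was 0.05 Å too long. And the carbon that gains it? Before the step Rh3-C1 is 2.24 Å, at the transition state 2.24 Å, after the step 2.33 Å, and C1-H3 is 1.18 Å after the step. The saddle-point length of C1-H3 is left out, as the method fixes it less well. What does the vinyl unit do? C5-C1 reads 1.42 Å at the saddle, against 1.38 Å before the step and 1.50 Å after the step. Rh3-C5 is 2.18 Å at the saddle point and 2.08 Å after the step. What about the phosphorus atoms? Before the step Rh3-P4 is 2.37 Å, at the transition state 2.32 Å, after the step 2.23 Å, and Rh3-P2 passes from 2.26 Å through 2.28 Å at the saddle to 2.33 Å. What holds the product at the metal? At the end H3 and C1 are held by Rh3 in an agostic contact that is not drawn. Forms with the ligands rearranged were not computed.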